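`CC(=O)[N-:4][N+:3](C)=[CH2:8].N#Cc1cccc([C:9]#[CH:2])c1`

Notes to self on one saddle point and three levels. N4 carries the acetyl group and the formal negative charge. Its neighbour N3 carries a methyl group and the formal positive charge, and is double-bonded to the methylene end C8. In the other molecule, the alkyne carbon C9 bears a benzene ring with a cyano group in the meta position, and the alkyne carbon C2 bears only a hydrogen.

The step as drawn is `CC(=O)[N-:4][N+:3](C)=[CH2:8].N#Cc1cccc([C:9]#[CH:2])c1>>CC(=O)[N:4]1[N:3](C)[CH2:8][CH:2]=[C:9]1c1cccc(C#N)c1`.

As drawn, from left to right, this step is a 1,3-dipolar cycloaddition of an azomethine imine to an alkyne.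

Reading the product, C8-C2 forms and N4-C9 forms, and a five-membered ring of N4, N3, C8, C2 and C9 closes. C8-N3 drops to a single bond. C2-C9, triple in the alkyne, is a double bond in the product. The acetyl group stays on N4 and the methyl group stays on N3.

The saddle point and the minima on both sides were optimised at B3LYP-D3(BJ)/def2-SVP. The other two levels are single points on those geometries. How high is the barrier at the level of the optimisation? What value does each of the other levels give for this saddle point? How far do those values lie from the first one?

Here the level is B3LYP-D3(BJ)/def2-SVP in the gas phase, energies are told in electronic energy and a barrier is measured from the separated molecules, save where something else is named. In the calculation, the climb to the saddle point comes to a 5.4 kcal/mol barrier at B3LYP-D3(BJ)/def2-SVP in the gas phase, in electronic energy, above the separated molecules. A change of basis set gives a 4.5 kcal/mol barrier at B3LYP-D3(BJ)/6-31G(d)//B3LYP-D3(BJ)/def2-SVP in the gas phase, in electronic energy, above the separated molecules. A second functional on that basis set gives a 9.3 kcal/mol barrier at M06-2X/6-31G(d)//B3LYP-D3(BJ)/def2-SVP in the gas phase, in electronic energy, above the separated molecules.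

Now the other end of the path, the product against the starting molecules. The level of the optimisation has a reaction energy of -63.6 kcal/mol at B3LYP-D3(BJ)/def2-SVP in the gas phase, in electronic energy, between the separate, relaxed molecules of the two sides. With the change of basis set, the step comes out at a reaction energy of -63.7 kcal/mol at B3LYP-D3(BJ)/6-31G(d)//B3LYP-D3(BJ)/def2-SVP in the gas phase, in electronic energy, between the separate, relaxed molecules of the two sides. With the second functional, the calculation arrives at a reaction energy of -66.6 kcal/mol at M06-2X/6-31G(d)//B3LYP-D3(BJ)/def2-SVP in the gas phase, in electronic energy, between the separate, relaxed molecules of the two sides.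

Back to the barrier, for the distance of each single point from the reference, in the same order. With B3LYP-D3(BJ)/def2-SVP as the reference, B3LYP-D3(BJ)/6-31G(d)//B3LYP-D3(BJ)/def2-SVP moves the barrier, counted from the separated molecules, by no more than 0.9 kcal/mol, in electronic energy in the gas phase: the two values count as about the same. With B3LYP-D3(BJ)/def2-SVP as the reference, M06-2X/6-31G(d)//B3LYP-D3(BJ)/def2-SVP gives a barrier, counted from the separated molecules, that is 3.9 kcal/mol higher, in electronic energy in the gas phase. Outside that comparison, ωB97M-V/def2-TZVP, which benchmarks usually find more accurate, gives this step a barrier of 11.9 kcal/mol and a reaction energy of -62.9 kcal/mol on the same geometries.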